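I look at what the forecaster looked at: `n1csc(c1C)C[N:2]([C@H]1Cc2c(C1)cc(NC(=O)c1c(c(ccc1)C)-c1ccc(C(F)(F)F)cc1)cc2)CCC[CH2:3][Br:7]>>c1(C[N+:2]2([C@H]3Cc4ccc(cc4C3)NC(=O)c3cccc(c3-c3ccc(C(F)(F)F)cc3)C)CCC[CH2:3]2)scnc1C.[Br-:7]`. As drawn, the step is a ring closure in which an amine displaces bromide from its own chain. The forecaster reasoned that a neutral molecule would become an ion pair, so charge separation should develop. The forecaster argued that only the attraction of the two ions and the polarisability of the large molecule would offset that charge separation. That should push the barrier up. I note the other side of the forecaster's account. Bromide should leave well, and C3 should be open to attack as a primary carbon. The forecaster judged N2 fairly electron-rich. Those features should bring the barrier down. The forecaster reasoned that the chain would keep N2, C3 and Br7 from lining up perfectly. The forecaster expected that bend to cost some energy.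

Then the geometry. The forecaster argued that the ions would become favourable only late. The transition state should then lie late as well. C3-Br7 should be well stretched there. N2-C3 should be fairly short there. The forecaster reasoned that the ring would keep it from getting much shorter.

I check the drawing myself. N2 is a tertiary amine nitrogen. It bears the chain, a ring carbon of the indane and a methylene joined to the thiazole. Four carbons link N2 to Br7, and C3 is the one bearing Br7. So N2-C3 forms and C3-Br7 breaks. The new ring in the product has five members. Its nitrogen carries a formal positive charge, and bromide stands apart as an anion.

Now the numbers. The source of both geometries and energies is a neural network potential named OrbMol v2. I note that the measure is gas-phase electronic energy, from the starting minimum, if nothing else is said. I take the height of the step now: the computation shows a 28.0 kcal/mol barrier. The blind guess of 25.0 kcal/mol for the barrier came out 3.0 kcal/mol too low. For the balance of the step I have a reaction energy of 0.4 kcal/mol, between the minima at either end, with the products together as an ion pair. The path began from one initial conformer.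

Next I take C3-Br7. The reactant has C3-Br7 at 1.95 Å at the reactant end of the path. The saddle point has C3-Br7 of length 2.50 Å at the transition state. The guess of 2.55 Å for C3-Br7 proved 0.05 Å too long. I want the bonding at that saddle point too. GFN2-xTB yielded the Wiberg bond orders. The structure carries a C3-Br7 bond order of 0.56 at the saddle point, beside an N2-C3 bond order of 0.32.

Now N2-C3. The product has N2-C3 of length 1.53 Å at the end of the path. The saddle point has N2-C3 at 2.04 Å in the transition structure. The forecast of 2.05 Å for N2-C3 proved 0.01 Å too long. The potential was trained to match ωB97M-V/def2-TZVPD. The reaction energy is uphill only because nothing solvates the ions in the gas phase: in a polar solvent such a ring closure runs downhill, to the ammonium salt.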